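What does this azide do with this alkyne, and how high is the barrier on the way?

Let us start at the reactant end of the path and read the structures as drawn: `C[N:8]=[N+:7]=[N-:2].C[C:1]#[C:3]c1cccc(F)c1>>C[n:8]1[n:7][n:2][c:1](C)[c:3]1-c1cccc(F)c1`

As drawn, from left to right, this step is a 1,3-dipolar cycloaddition of an azide to an alkyne.

On the left stands the azide, a chain that runs from N8, which bears a methyl group, through N7 to N2. N8 is double-bonded to N7, and N7 is double-bonded to N2. Beside it stands the alkyne, with C1, which bears a methyl group, triple-bonded to C3, which bears the fluorophenyl ring. On the right, N8, N7, N2, C1 and C3 make up one five-membered ring, with the methyl groups and the fluorophenyl ring still on their own atoms. Two bonds form to close that ring: N8-C3 and N2-C1. Each end of the azide chain meets one end of the alkyne, and the central N7 takes no new bond. The links N8-N7, N7-N2 and C3-C1 stay in the ring, joining the same atoms as on the left. Neither methyl group and no atom of the fluorophenyl ring takes part in a drawn bond change.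

Before we walk along the path, two conventions. For the energies, barriers are counted from the complex of the two partners; unless something else is named they are given in electronic energy, in the gas phase, at B3LYP-D3(BJ)/def2-SVP. For the bonds, by bond order is meant the Wiberg bond order in the IAO basis.

Where does the transition state lie? The transition state lies at 29% of the stretch of the path in which the bonds change.

What do N8-C3 and N2-C1 look like at that point? 29% of the way along the stretch of the path in which the bonds change the electronic energy at B3LYP-D3(BJ)/def2-SVP in the gas phase lies 21.7 kcal/mol above the complex of the two partners; N8-C3 measures 2.23 Å (bond order 0.25), N2-C1 measures 2.14 Å (0.31).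

How high is that barrier? The calculation gives a 21.7 kcal/mol barrier in electronic energy above the complex of the two partners at B3LYP-D3(BJ)/def2-SVP in the gas phase. Right beside it stands a 25.0 kcal/mol barrier in electronic energy above the complex of the two partners at ωB97M-V/def2-TZVP//B3LYP-D3(BJ)/def2-SVP in the gas phase.

How far have the bond changes come at the transition state? Judged by how far the bond changes have come at the transition state, 22% on average (under 40% early, over 60% late), the transition state is early; the per cent of the stretch says where it lies on the way, which is another measure. Along the path the bonds change in one stage.

Walking on along the path, look again at N8-C3 and N2-C1. 97% of the way along the stretch of the path in which the bonds change the electronic energy at B3LYP-D3(BJ)/def2-SVP in the gas phase lies 45.6 kcal/mol below the complex of the two partners; N8-C3 measures 1.48 Å (bond order 1.12), N2-C1 measures 1.39 Å (1.27).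

At 97% of that stretch the path is not yet at its end: the energy there lies 19.4 kcal/mol above the minimum at the product end of the path. For the step as a whole, the calculation reports a reaction energy of -65.0 kcal/mol in electronic energy between the minima at the two ends of the path at B3LYP-D3(BJ)/def2-SVP in the gas phase.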